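Which bonds form and which are gone in the step `C=C[C:3]#[N+:1][O-:9].CC[CH:5]=[S:2]>>C=C[C:3]1=[N:1][O:9][C@@H:5](CC)[S:2]1`, and where does this step stand in its class? The nitrile oxide `C=C[C:3]#[N+:1][O-:9]` bears a vinyl group on C3, and N1 stands between C3 and O9; the thiocarbonyl partner `CC[CH:5]=[S:2]` bears an ethyl group and a hydrogen on C5, which is doubly bonded to S2. The product is `C=C[C:3]1=[N:1][O:9][C@@H:5](CC)[S:2]1`. As drawn, from left to right, this step is a 1,3-dipolar cycloaddition of a nitrile oxide to a thiocarbonyl group.

Two bonds form: C3-S2 and O9-C5. They close a five-membered ring of C3, N1, O9, C5 and S2. C3-N1 drops from a triple to a double bond, and S2-C5 drops to a single bond. No link between labelled atoms is gone from the product side. The positive formal charge on N1 and the negative one on O9 are absent from the drawn product. C5 is a stereocentre in the product, drawn with one configuration.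

The geometries come from B3LYP-D3(BJ)/def2-SVP and stay the same at both levels; by reaction energy is meant the difference between the separate, relaxed molecules of the two sides; the comparison is of electronic energies in the gas phase. This step's reaction energy reads -43.7 kcal/mol at B3LYP-D3(BJ)/def2-SVP and -50.5 kcal/mol at ωB97M-V/def2-TZVP: a shift of -6.8 kcal/mol. Among the 71 steps counted for this class, the median shift is -7.5 kcal/mol and eight of ten fall between -9.4 kcal/mol and -6.5 kcal/mol; this step is among those counted and lies inside that span. Given a further step of the class, take 7.5 kcal/mol off the value at B3LYP-D3(BJ)/def2-SVP, and the result estimates that step's reaction energy at ωB97M-V/def2-TZVP; 1.9 kcal/mol is the margin (how far that span reaches from its median); such a margin covers the move from one level to the other and says nothing of the error left at the second. Applied to this step, the rule turns -43.7 kcal/mol into -51.2 kcal/mol (less 7.5 kcal/mol), where ωB97M-V/def2-TZVP gives -50.5 kcal/mol, a gap of 0.7 kcal/mol, inside the margin.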